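`CS[C:9](=[S:7])[O:8][c:5]1ccc(-c2ccc(Cl)cc2)cc1`

The bonds that have to be made and broken sit at the ring carbon C5: C5-S7 forms and C5-O8 breaks, in the reaction `CS[C:9](=[S:7])[O:8][c:5]1ccc(-c2ccc(Cl)cc2)cc1>>CS[C:9]([S:7][c:5]1ccc(-c2ccc(Cl)cc2)cc1)=[O:8]`. As drawn, from left to right, this step is a 1,3 shift of an aryl group from oxygen to sulfur in O-aryl thiono compounds. On the left of the arrow, C5 carries O8, O8 is joined to C9, and C9 carries a doubly bonded S7 and a methylthio group. On the right, C5 carries S7, S7 is joined to C9, and C9 carries a doubly bonded O8 and the same methylthio group. C5 keeps its ring bonds on both sides of the arrow, and its one bond outside the ring passes from O8 to S7. C9 has the same three neighbours on both sides, so the aryl group travels between two atoms of one unit, O8 and S7, which are both attached to C9. O8-C9 rises to a double bond and C9-S7 drops to a single bond. The aryl group that moves consists of two linked benzene rings, and the outer ring carries a chlorine atom. The methyl group, the chlorine atom and the outer ring are drawn alike on the two sides. The carbon skeleton of the aryl group is untouched by the change drawn, so every label that matters lies in the unit C5, O8, C9 and S7.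

The questions now concern the path that connects these two structures. Here, energies are given in electronic energy at B3LYP-D3(BJ)/def2-SVP in the gas phase and a barrier is counted from the minimum at the reactant end of the path, unless something else is named. Also, by bond order is meant the Wiberg bond order in the IAO basis, by charge the IAO charge. Along the path the bonds change in one stage. The two bonds on C5 are the ones to watch along the path. 1% into the stretch of the path in which the bonds change, the electronic energy at B3LYP-D3(BJ)/def2-SVP in the gas phase stands at 15.7 kcal/mol above the minimum at the reactant end of the path; C5-S7 is 2.61 Å long (bond order 0.06), C5-O8 is 1.46 Å long (0.89). Where on the path does the transition state lie? The transition state is reached at 48% of the stretch of the path in which the bonds change. The two forming and breaking bonds have made 53% of their change in bond order at the transition state, on average: by that measure (under 40% early, over 60% late) it is central; where it lies on the way, in per cent of the stretch, is another measure. How high does the path climb? The climb comes out as a 40.1 kcal/mol barrier at B3LYP-D3(BJ)/def2-SVP in the gas phase, in electronic energy, above the minimum at the reactant end of the path. Next to it stands a 41.7 kcal/mol barrier at ωB97M-V/def2-TZVP//B3LYP-D3(BJ)/def2-SVP in the gas phase, in electronic energy, above the minimum at the reactant end of the path. Next in view stand C5-S7 and C5-O8 again. 49% into the stretch of the path in which the bonds change, the electronic energy at B3LYP-D3(BJ)/def2-SVP in the gas phase stands at 40.1 kcal/mol above the minimum at the reactant end of the path; C5-S7 is 2.30 Å long (bond order 0.55), C5-O8 is 1.88 Å long (0.40). At 49% of that stretch the path is not yet at its end: the energy there lies 53.5 kcal/mol above the minimum at the product end of the path. The calculation assigns the step a -13.4 kcal/mol reaction energy at B3LYP-D3(BJ)/def2-SVP in the gas phase, in electronic energy, between the minima at the two ends of the path.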